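What has to happen in `C/[N+:1]([CH2-:6])=[CH:5]\C#N.CS[C:8]#[C:9]C>>CS[C:8]1=[C:9](C)[CH2:6][N:1](C)[C@@H:5]1C#N`, and how high is the barrier of that step?

C5-C8 and C6-C9 have to be made; those are the two new bonds. Neither exists on the left, and both stand in the ring on the right. Nothing has to be broken outright, since every pair of atoms joined on the left stays joined on the right. What gives way is multiple bonding. C8-C9 is a triple bond on the left and a double bond on the right, and the carbon-nitrogen double bond of the three-atom partner becomes a single bond.

Now look at that partner. Its central atom, N1, carries a methyl group and a formal positive charge. N1 is doubly bonded to C5, a carbon with one hydrogen and a cyano group, and singly bonded to C6, a methylene end with a formal negative charge. So C6, N1 and C5 form a chain of three atoms with a carbon at each end.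

The other partner is an alkyne. C8 carries a methylthio group and C9 a methyl group.

Three atoms from one partner and two from the other make five, so a five-membered ring closes, running C5, C8, C9, C6, N1 and back to C5. The labels say which end meets which: C5 pairs with C8, and C6 pairs with C9. The cyano-bearing carbon therefore stands next to the sulfur-bearing carbon in the product, and the methylene carbon next to the methyl-bearing carbon. C8 and C9 each hold two neighbours on the left and three on the right. C5 and C6 each go from three neighbours to four. Both formal charges are gone on the right, where N1 is a neutral ring nitrogen that keeps its methyl group. C5 is the one stereocentre drawn in the product.

No structure was relaxed in a solvent: each number there rests on single points at the gas-phase geometries and is set against the gas phase; energies are electronic, at B3LYP-D3(BJ)/def2-SVP, the barrier counted from the complex of the two partners; 0.5 kcal/mol or less counts as about the same.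

The calculation finds a barrier of 6.2 kcal/mol in the gas phase.

The conductor-like model raises the barrier by 1.5 kcal/mol in acetonitrile and raises it by 0.8 kcal/mol in toluene.

SMD raises the barrier by 1.3 kcal/mol in acetonitrile and raises it by 0.6 kcal/mol in toluene.

The conductor-like model and SMD lie within 0.5 kcal/mol of each other in the barrier, for each solvent.

Charges are IAO charges.

The labelled atoms are N1, the methylene carbon C6 and the cyano-bearing carbon C5 in one partner and the alkyne carbons C8 and C9 in the other, and the bonds that change at them are C5-C8, C6-C9, C8-C9, C5-N1 and C6-N1, the last drawn single on both sides but losing its partial double-bond character.

At the transition state the labelled atoms bear 0.11 e less charge, signs aside, than at the reactant end of the path.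

In every 100 of the 7,221 steps computed alike whose labelled atoms bear over 0.10 e less charge, signs aside, at the transition state, acetonitrile in the conductor-like model lowers the barrier in 31, raises it in 32 and leaves it about the same in 37: this step belongs to the 32 with the higher barrier; in SMD acetonitrile raises this step's barrier.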